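Notes for later. Reactant end of the path: `C1CCC([C:6](=[O:4])[CH2:3][SiH3:7])C1`. Here C6 is a carbonyl carbon: it holds O4 by a double bond and carries the cyclopentane ring on one side and the methylene carbon C3 on the other. C3 in turn carries Si7, a silicon with three hydrogens on it, and O4 has no bond to silicon at this end. The full change as drawn is `C1CCC([C:6](=[O:4])[CH2:3][SiH3:7])C1>>C1CCC([C:6]([O:4][SiH3:7])=[CH2:3])C1`. On the right-hand side, `C1CCC([C:6]([O:4][SiH3:7])=[CH2:3])C1`, Si7 stands on O4, C3 is a terminal methylene end joined to C6 by a double bond, and the five-membered ring is untouched.

As drawn, from left to right, this step is a 1,3-shift of a silyl group from carbon to oxygen.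

Reading the two drawings against each other: Si7-O4 forms and Si7-C3 breaks. C3 and O4 are both neighbours of C6, so Si7 moves between two atoms that share one neighbour. The silicon has one bond to a heavy atom on each side: C3 on the left, O4 on the right. In the drawing, C3-C6 drops its place as a single bond and rises to a double bond, and C6-O4 drops to a single bond. The ring carbons and the three hydrogens on Si7 appear alike on both sides. What the drawings leave open is the energy and the geometry along the path.

The setting, unless another is named: electronic energy, B3LYP-D3(BJ)/def2-SVP, the gas phase, with a barrier measured from the minimum at the reactant end of the path. Bond orders are Wiberg bond orders in the IAO basis.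

The atoms to watch on the climb are Si7, O4 and C3. In the calculation, the point at 26% of the stretch of the path in which the bonds change has an electronic energy at B3LYP-D3(BJ)/def2-SVP in the gas phase of 15.4 kcal/mol above the minimum at the reactant end of the path, with 2.22 Å for Si7-O4 (bond order 0.16), 1.98 Å for Si7-C3 (0.81). Along the path the bonds change in one stage.

Where does the transition state lie? The transition state is reached at 61% of the stretch of the path in which the bonds change. How high does the path stand there? The calculation finds a 30.8 kcal/mol barrier at B3LYP-D3(BJ)/def2-SVP in the gas phase, in electronic energy, above the minimum at the reactant end of the path, and beside it stands a 26.8 kcal/mol barrier at ωB97M-V/def2-TZVP//B3LYP-D3(BJ)/def2-SVP in the gas phase, in electronic energy, above the minimum at the reactant end of the path. Is that saddle point early, central or late? Early or late is judged here by the bond orders: on average the two forming and breaking bonds have come 55% of their way at the transition state (early under 40%, late over 60%), which makes it central; the place on the way, in per cent of the stretch, is a second measure.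

Next, back to Si7, O4 and C3: the point at 98% of the stretch of the path in which the bonds change has an electronic energy at B3LYP-D3(BJ)/def2-SVP in the gas phase of 10.2 kcal/mol above the minimum at the reactant end of the path, with 1.73 Å for Si7-O4 (bond order 0.74), 2.63 Å for Si7-C3 (0.05).

The path goes on beyond the point at 98% of that stretch: the energy there is still 15.3 kcal/mol above the minimum at the product end of the path. Overall, the calculation gives a -5.1 kcal/mol reaction energy at B3LYP-D3(BJ)/def2-SVP in the gas phase, in electronic energy, between the minima at the two ends of the path.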